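For the reaction `CCOC(=O)[C:6]1=[CH:4][C@H:11]2[CH2:5][CH2:7][C@@H:3]1[C:10](C#N)=[C:1]2C#N>>CCOC(=O)[c:6]1[cH:4][cH:11][c:1](C#N)[c:10](C#N)[cH:3]1.[CH2:5]=[CH2:7]`, how high is the barrier, and how far does that figure vary from one setting of the calculation to another?

The ester group sits on C6, and its neighbour C4 bears one hydrogen; these two carbons are the ends of one double bond. The cyano groups stand one each on C1 and C10, the ends of the other double bond. Both double bonds end at the two bridgehead carbons: C4 and C1 are joined to C11, and C6 and C10 are joined to C3. Each bridgehead bears one hydrogen. The third link between C11 and C3 is a saturated bridge of two methylene groups, with C5 on C11 and C7 on C3. As drawn, the skeleton holds three six-membered rings, each built from two of the three bridges. One of them, C6, C4, C11, C1, C10 and C3, holds both double bonds and both bridgeheads.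

The product side shows what becomes of that ring: an unsaturated six-membered ring bearing the ester group and the two cyano groups, with C3 and its hydrogen between C6 and C10. Beside it stands ethene, made of C5 and C7. For that, C11-C5 breaks and C3-C7 breaks. Neither product holds a bond between atoms that are unbonded in the reactant. C7-C5 rises to a double bond. In the ring, C11-C4, C11-C1, C6-C3 and C3-C10 gain double-bond character, C4-C6 and C10-C1 give up double-bond character, and the six ring bonds end up alike as drawn. What remains is the height of the saddle point on this path.

Each number in a solvent rests on single points at the gas-phase geometries, in electronic energy at B3LYP-D3(BJ)/def2-SVP, and is set against the gas phase; the barrier is counted from the minimum at the reactant end of the path; up to 0.5 kcal/mol counts as about the same. The calculation gives this step a barrier of 30.2 kcal/mol in the gas phase. With the conductor-like model, acetonitrile lowers the barrier by 0.7 kcal/mol; toluene lowers it by 0.4 kcal/mol: the second counts as about the same as in the gas phase. With SMD, acetonitrile leaves the barrier unchanged to the tenth of a kcal/mol; toluene raises it by 0.5 kcal/mol: both count as about the same as in the gas phase. The two continuum models part most for toluene: SMD gives a barrier 0.9 kcal/mol higher than the conductor-like model. Charges are IAO charges. The labelled atoms are C1, C3, C4, C6, C10 and C11 of the ring that holds both double bonds as drawn, and the methylene carbons C5 and C7; at them C11-C5 and C3-C7 break, C7-C5 rises to a double bond, C11-C4, C11-C1, C6-C3 and C3-C10 gain double-bond character, and C4-C6 and C10-C1 give up double-bond character. At the transition state the labelled atoms bear about as much charge, signs aside, as at the reactant end of the path. Take 100 steps computed alike whose labelled atoms bear about as much charge, signs aside, at the transition state: acetonitrile in the conductor-like model lowers the barrier in 46 of them, leaves it about the same in 36 and raises it in 18; this step is among the 46 with the lower barrier; in SMD acetonitrile leaves this step's barrier about the same.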